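`C=C/[CH:7]=[CH:2]\[CH:6]=[CH:4]/[CH2:8]C1OCCO1>>C=C[CH2:7]/[CH:2]=[CH:6]\[CH:4]=[CH:8]\C1OCCO1` `C=C/[CH:7]=[CH:2]\[CH:6]=[CH:4]/[CH2:8]C1CCC1>>C=C[CH2:7]/[CH:2]=[CH:6]\[CH:4]=[CH:8]\C1CCC1`

The two reactions drawn here belong to one class: read from left to right, each is a [1,5]-sigmatropic hydrogen shift.

The single change between the two structures lies on C8. The 1,3-dioxolan-2-yl member carries there a five-membered ring of three carbons and two oxygens, bound through the ring carbon that stands between the two oxygens; the cyclobutyl member carries a four-membered ring of carbon alone, bound through one of its ring carbons. Apart from this group, the two reactants are the same open chain of seven carbons with three conjugated double bonds: a terminal vinyl unit joined to C7, then C2-C7, then C4-C6. At the far end stands C8, a saturated carbon that holds two hydrogens, one of them H8, and the ring group. In both reactions H8-C8 breaks and H8-C7 forms. C2-C7 drops to a single bond and C4-C6 drops to a single bond; C6-C2 rises to a double bond and C8-C4 rises to a double bond. The changed group stands directly on C8, an atom that loses a bond, and none of its own atoms is among the labelled ones. Each product is a conjugated diene with double bonds C6-C2 and C8-C4, the ring group on C8, and the vinyl unit on C7, now a saturated carbon that holds the former H8.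

The numbers compared are electronic energies in the gas phase; both levels use one set of geometries, optimised at B3LYP-D3(BJ)/def2-SVP; gaps of 1.0 kcal/mol or less are left uncalled; both members' barriers are counted from the reactant at its lowest located minimum.

At B3LYP/def2-SVP one finds a barrier of 43.5 kcal/mol for the 1,3-dioxolan-2-yl member and of 42.5 kcal/mol for the cyclobutyl member; the gap, 1.0 kcal/mol, is too close to call.

The barriers at B3LYP-D3(BJ)/def2-SVP are 41.4 kcal/mol for the 1,3-dioxolan-2-yl member and 39.7 kcal/mol for the cyclobutyl member; the cyclobutyl member's is the lower by 1.7 kcal/mol.

The barriers move by -2.1 kcal/mol for the 1,3-dioxolan-2-yl member and by -2.8 kcal/mol for the cyclobutyl member between B3LYP/def2-SVP and B3LYP-D3(BJ)/def2-SVP; the gap between the two, counted as the cyclobutyl member's barrier less the 1,3-dioxolan-2-yl member's, changes from -1.0 kcal/mol to -1.7 kcal/mol, by 0.7 kcal/mol.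

Over 243 counted pairs, made of 139 reactions of this class, a gap moves by 0.3 kcal/mol in the median where a barrier moves by 2.5 kcal/mol (sizes alone), and by 0.8 kcal/mol or less in eight pairs of ten; of the 113 pairs whose gap is called at B3LYP/def2-SVP, the order at B3LYP-D3(BJ)/def2-SVP is the same in 99, the reverse in 1 and too close to call in 13; the class's count takes in this pair too.

Should a further pair of this class come up, the gap at B3LYP/def2-SVP stands for the gap at B3LYP-D3(BJ)/def2-SVP, give or take 0.8 kcal/mol in eight cases of ten; the barriers themselves move at least twice as far: 2.5 kcal/mol in the median against 0.3 kcal/mol; how true either level is lies outside these numbers.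

This pair's gap moves by 0.7 kcal/mol, within the allowance of 0.8 kcal/mol; at B3LYP/def2-SVP the two are too close to call; at B3LYP-D3(BJ)/def2-SVP the cyclobutyl member has the lower barrier.

How often such an estimate holds was counted on some computed cases of the class; for further cases it may hold less often.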